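`C/[CH:7]=[CH:9]/[CH:6]=[CH:8]/Cl.Clc1ccccc1[CH:5]=[O:3]`

The ring to look at holds six atoms at the saddle point, C8, C6, C9, C7, O3 and C5, and they come from this step: `C/[CH:7]=[CH:9]/[CH:6]=[CH:8]/Cl.Clc1ccccc1[CH:5]=[O:3]>>C[C@@H:7]1[CH:9]=[CH:6][C@H:8](Cl)[C@H:5](c2ccccc2Cl)[O:3]1`. As drawn, from left to right, this step is a hetero-Diels-Alder reaction of a diene with a heterodienophile.

I read the drawing as I would read any scheme. The diene has its double bonds at C9-C7 and C8-C6, linked through C6-C9. C7 carries a methyl group and C8 carries a chlorine. In the aldehyde, C5 is double-bonded to O3 and carries a benzene ring with a chlorine of its own. Across the arrow, C8-C5 forms and C7-O3 forms, so two new bonds tie the partners into a ring. C6-C9 rises to a double bond. C8-C6 drops to a single bond, C9-C7 drops to a single bond, and C5-O3 drops to a single bond. The calculation finds an endo transition state.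

The saddle point and the minima on both sides were optimised at B3LYP-D3(BJ)/def2-SVP in the gas phase. Every other level here is a single point on those geometries. For anyone planning around a barrier, the questions are plain. What does the dispersion term do to the number? What happens with another basis set? What happens when the method and the basis set both change? And how high is the barrier in each case?

From here on, unless the sentence names something else, read every energy as electronic energy at B3LYP-D3(BJ)/def2-SVP in the gas phase and every barrier as measured from the separated molecules.

The dispersion term comes up for inspection ahead of everything else. At B3LYP-D3(BJ)/def2-SVP, in electronic energy, the D3(BJ) dispersion term lowers the barrier, counted from the separated molecules, by 12.2 kcal/mol. Next, keep the dispersion term and swap the basis set. With B3LYP-D3(BJ)/def2-SVP as the reference, B3LYP-D3(BJ)/6-31G(d)//B3LYP-D3(BJ)/def2-SVP moves the barrier, counted from the separated molecules, by no more than 0.8 kcal/mol, in electronic energy in the gas phase: the two values count as about the same. Then replace the method and the basis set in one move. With B3LYP-D3(BJ)/def2-SVP as the reference, ωB97M-V/def2-TZVP//B3LYP-D3(BJ)/def2-SVP gives a barrier, counted from the separated molecules, that is 5.5 kcal/mol higher, in electronic energy in the gas phase.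

Now for the barriers themselves, in the same sequence. The step starts out with a barrier that comes to 16.9 kcal/mol above the separated molecules, in electronic energy at B3LYP-D3(BJ)/def2-SVP in the gas phase. Leave out the dispersion term and the step shows a barrier that comes to 29.1 kcal/mol above the separated molecules, in electronic energy at B3LYP/def2-SVP//B3LYP-D3(BJ)/def2-SVP in the gas phase. Swap the basis set and the step shows a barrier that comes to 17.7 kcal/mol above the separated molecules, in electronic energy at B3LYP-D3(BJ)/6-31G(d)//B3LYP-D3(BJ)/def2-SVP in the gas phase. The remaining single point gives a barrier that comes to 22.4 kcal/mol above the separated molecules, in electronic energy at ωB97M-V/def2-TZVP//B3LYP-D3(BJ)/def2-SVP in the gas phase.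

The other end of the path deserves the same treatment, with the product set against the two starting molecules. The step starts out with a -25.2 kcal/mol reaction energy between the separate, relaxed molecules of the two sides, in electronic energy at B3LYP-D3(BJ)/def2-SVP in the gas phase. Leave out the dispersion term and the step carries a -15.0 kcal/mol reaction energy between the separate, relaxed molecules of the two sides, in electronic energy at B3LYP/def2-SVP//B3LYP-D3(BJ)/def2-SVP in the gas phase. Swap the basis set and the step carries a -24.5 kcal/mol reaction energy between the separate, relaxed molecules of the two sides, in electronic energy at B3LYP-D3(BJ)/6-31G(d)//B3LYP-D3(BJ)/def2-SVP in the gas phase. The remaining single point gives a -27.8 kcal/mol reaction energy between the separate, relaxed molecules of the two sides, in electronic energy at ωB97M-V/def2-TZVP//B3LYP-D3(BJ)/def2-SVP in the gas phase.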